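`O=[C:5]=[CH:1]F.N#Cc1cccc([CH:3]=[O:9])c1>>N#Cc1cccc([C@@H:3]2[C@@H:1](F)[C:5](=O)[O:9]2)c1`

`C[CH:1]=[C:5]=O.N#Cc1cccc([CH:3]=[O:9])c1>>C[C@@H:1]1[C:5](=O)[O:9][C@H:3]1c1cccc(C#N)c1`

Read from left to right, both reactions drawn here are of one class: each is a [2+2] cycloaddition of a ketene with a carbonyl compound to a beta-lactone.

Same in both: the carbonyl partner, `N#Cc1cccc([CH:3]=[O:9])c1`, a benzaldehyde with a cyano group meta to the formyl group. Its aldehyde carbon is C3 and its carbonyl oxygen is O9. The other partner is a ketene each time: central carbon C5 carries its own oxygen and is double-bonded to the end carbon C1, which also holds one hydrogen. Bond changes, for both: C1-C3 forms, a new carbon-carbon bond, and C5-O9 forms, a new carbon-oxygen bond. C1-C5 drops to a single bond, and C3-O9 drops to a single bond. No bond breaks as drawn.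

The one changed group sits on C1: a fluorine atom in the fluoro member, `O=[C:5]=[CH:1]F`, and a methyl group in the methyl member, `C[CH:1]=[C:5]=O`. So it stands directly on an atom that takes on a new bond, with C5 as its neighbour.

Each product has a four-membered ring made of three carbons and one oxygen. Going round, the ring runs C1, C5, O9, C3, and C5 keeps its outer oxygen as the lactone carbonyl. C3 bears the cyano-substituted benzene ring, and C1 bears the varied group: `N#Cc1cccc([C@H]2OC(=O)[C@@H]2F)c1` for the fluoro member, `C[C@@H]1C(=O)O[C@H]1c1cccc(C#N)c1` for the methyl member.

For either member a barrier is the height above the separated molecules; at 1.0 kcal/mol or less a gap counts as too close to call; the geometries come from the gas phase for both media; the kind of energy and the level stay the same throughout: electronic energy, at B3LYP-D3(BJ)/def2-SVP.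

In the gas phase, the fluoro member has a barrier of 6.3 kcal/mol and the methyl member one of 16.4 kcal/mol: the two lie 10.1 kcal/mol apart, and the fluoro member has the lower barrier.

The fluoro member's barrier stands at 5.8 kcal/mol and the methyl member's at 15.8 kcal/mol in a conductor-like polarizable continuum model of toluene, a gap of 10.0 kcal/mol with the fluoro member as the lower.

Set against the gas phase, the conductor-like model of toluene moves the fluoro member's barrier by -0.5 kcal/mol and the methyl member's by -0.6 kcal/mol; the gap, the methyl member's barrier less the fluoro member's, goes from +10.1 kcal/mol to +10.0 kcal/mol: a move of 0.1 kcal/mol.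

Over 458 counted pairs, made of 356 reactions of this class, a gap moves by 0.3 kcal/mol in the median where a barrier moves by 0.5 kcal/mol (sizes alone), and by 0.7 kcal/mol or less in eight pairs of ten; among the 335 pairs with a called gap in the gas phase the order is the same in the conductor-like model of toluene for 318, the other way round for none and too close to call for 17; the count takes in this pair too.

With a further pair of the class in view, carry the gap over from the gas phase to the conductor-like model of toluene unchanged and allow 0.7 kcal/mol, which covers eight cases of ten; a barrier by itself moves by 0.5 kcal/mol in the median, more than a gap (0.3 kcal/mol) but less than twice as far; how true the continuum model is lies outside these numbers.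

Here the gap moves by 0.1 kcal/mol, which is within the allowance of 0.7 kcal/mol; the pair's order holds: the fluoro member has the lower barrier in the gas phase and in the conductor-like model of toluene.

How often such an estimate holds was counted on some computed cases of the class; for further cases it may hold less often.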